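`C1CC1[N+:4](=[CH2:1])[O-:8].COC(=O)[C:6]#[N:3]`

Let us start with the left-hand molecule. N4 carries a cyclopropyl group and a formal positive charge, the methylene end C1 is double-bonded to it, and O8, formally negative, is bonded to it as well. In the partner, the ester group sits on C6, and C6 is tied to N3 by a triple bond. Here is the step as drawn: `C1CC1[N+:4](=[CH2:1])[O-:8].COC(=O)[C:6]#[N:3]>>COC(=O)[C:6]1=[N:3][CH2:1][N:4](C2CC2)[O:8]1`. As drawn, from left to right, this step is a 1,3-dipolar cycloaddition of a nitrone to a nitrile. The bonds C1-N3 and O8-C6 form, C1-N4 drops to a single bond, C6-N3 drops to a double bond, and the product holds a ring of five atoms.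

How high is the climb to the saddle point? And when we say "the barrier", which of several numbers do we mean? The level is ωB97M-V/def2-TZVP//B3LYP-D3(BJ)/def2-SVP in the gas phase and the energies are given in electronic energy, unless something else is named; a barrier is counted from the separated molecules. On that convention, the step has a barrier in electronic energy above the separated molecules at ωB97M-V/def2-TZVP//B3LYP-D3(BJ)/def2-SVP in the gas phase that comes to 9.4 kcal/mol.

Now we walk through the kinds of energy. With zero-point energy included, the same saddle point has a barrier in electronic energy with zero-point energy above the separated molecules at ωB97M-V/def2-TZVP//B3LYP-D3(BJ)/def2-SVP in the gas phase that comes to 10.9 kcal/mol. Taken as enthalpy, the step shows a barrier in enthalpy above the separated molecules at ωB97M-V/def2-TZVP//B3LYP-D3(BJ)/def2-SVP in the gas phase that comes to 10.4 kcal/mol. Free energy comes next, and the harmonic treatment gives a barrier in free energy (harmonic, 1 atm) above the separated molecules at ωB97M-V/def2-TZVP//B3LYP-D3(BJ)/def2-SVP in the gas phase that comes to 23.5 kcal/mol. With the low modes handled after Grimme, we have a barrier in free energy (low modes after Grimme, 1 atm) above the separated molecules at ωB97M-V/def2-TZVP//B3LYP-D3(BJ)/def2-SVP in the gas phase that comes to 24.3 kcal/mol.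

The standard state of a free energy in a dissolved system is the reference concentration at which each species is counted. On that footing, the harmonic treatment gives a barrier in free energy (harmonic, 1 M) above the separated molecules at ωB97M-V/def2-TZVP//B3LYP-D3(BJ)/def2-SVP in the gas phase that comes to 21.6 kcal/mol. The low-mode treatment then gives a barrier in free energy (low modes after Grimme, 1 M) above the separated molecules at ωB97M-V/def2-TZVP//B3LYP-D3(BJ)/def2-SVP in the gas phase that comes to 22.4 kcal/mol.

Next we hold the geometries still and change the level. Keeping the structures of the saddle point and of the minima on both sides as B3LYP-D3(BJ)/def2-SVP gave them, the barrier in electronic energy above the separated molecules in the gas phase is 6.1 kcal/mol at B3LYP-D3(BJ)/def2-SVP, 9.5 kcal/mol at M06-2X/6-311+G(d,p), 10.6 kcal/mol at ωB97X-D/6-311+G(d,p), 7.7 kcal/mol at ωB97X-D/def2-SVP and 9.4 kcal/mol at ωB97M-V/def2-TZVP. Each of these stands at its own distance from the level that made the geometries. For the smaller basis, going from B3LYP-D3(BJ)/def2-SVP to ωB97X-D/def2-SVP//B3LYP-D3(BJ)/def2-SVP, in electronic energy in the gas phase, raises the barrier, counted from the separated molecules, by 1.6 kcal/mol. With the other hybrid functional on the board, going from B3LYP-D3(BJ)/def2-SVP to M06-2X/6-311+G(d,p)//B3LYP-D3(BJ)/def2-SVP, in electronic energy in the gas phase, raises the barrier, counted from the separated molecules, by 3.4 kcal/mol. For the remaining entry, going from B3LYP-D3(BJ)/def2-SVP to ωB97X-D/6-311+G(d,p)//B3LYP-D3(BJ)/def2-SVP, in electronic energy in the gas phase, raises the barrier, counted from the separated molecules, by 4.5 kcal/mol.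

One last set of shifts remains for the board. For the opening solvent, going from the gas phase to a conductor-like polarizable continuum model of acetonitrile at B3LYP-D3(BJ)/def2-SVP, in electronic energy, raises the barrier, counted from the separated molecules, by 2.8 kcal/mol, and going from the gas phase to the SMD (solvation model based on density) continuum model of acetonitrile at B3LYP-D3(BJ)/def2-SVP, in electronic energy, raises the barrier, counted from the separated molecules, by 1.2 kcal/mol. For the second solvent, going from the gas phase to a conductor-like polarizable continuum model of toluene at B3LYP-D3(BJ)/def2-SVP, in electronic energy, raises the barrier, counted from the separated molecules, by 1.5 kcal/mol, and going from the gas phase to the SMD (solvation model based on density) continuum model of toluene at B3LYP-D3(BJ)/def2-SVP, in electronic energy, moves the barrier, counted from the separated molecules, by 0.7 kcal/mol, which counts as about the same.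

Where does the step lead? The path ends with a reaction energy in electronic energy between the minima at the two ends of the path at ωB97M-V/def2-TZVP//B3LYP-D3(BJ)/def2-SVP in the gas phase that comes to -18.7 kcal/mol. We also note a reaction energy in electronic energy between the minima at the two ends of the path at B3LYP-D3(BJ)/def2-SVP in the gas phase that comes to -14.4 kcal/mol.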